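`C[Si](C)(C)[C:2]1=[C:7](C)[CH2:6][N:4]=[N:3][CH2:8]1>>C[Si](C)(C)[C:2]([C:7](C)=[CH2:6])=[CH2:8].[N:3]#[N:4]`

`C[C:7]1=[C:2](F)[CH2:8][N:3]=[N:4][CH2:6]1>>C[C:7]([C:2](F)=[CH2:8])=[CH2:6].[N:3]#[N:4]`

Each of the two reactions drawn here, read from left to right, is a retro-Diels-Alder loss of dinitrogen from a 3,6-dihydropyridazine to a diene.

A single group separates the two: on C2, the trimethylsilyl member carries a trimethylsilyl group where the fluoro member carries a fluorine atom. Each molecule is a six-membered ring of C2, C7, C6, N4, N3 and C8, with a carbon-carbon double bond between C2 and C7, a nitrogen-nitrogen double bond between N3 and N4, and methylene groups at C6 and C8. A methyl group stands on C7 in each member. In the reaction as drawn, C8-N3 breaks and C6-N4 breaks, so the ring opens; no bond forms between atoms that were unbonded. C8-C2 rises to a double bond, C7-C6 rises to a double bond, N4-N3 rises to a triple bond, and C2-C7 drops to a single bond. The varied group stands on C2, an atom that keeps its three neighbours while its bonds change order, and C2 is directly bonded to C8, one end of a breaking bond. The products are dinitrogen, from N3 and N4, and an open-chain diene with C8 and C6 as its methylene ends, bearing the varied group on C2 and the methyl group on C7.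

All barriers here are electronic energies in the gas phase; one set of geometries, from B3LYP-D3(BJ)/def2-SVP, serves both levels; both members' barriers are counted from the reactant at its lowest located minimum; at 1.0 kcal/mol or less a gap counts as too close to call. For the trimethylsilyl member the barrier at B3LYP/def2-SVP is 12.4 kcal/mol, for the fluoro member it is 10.9 kcal/mol: the two lie 1.5 kcal/mol apart, and the fluoro member has the lower barrier. At B3LYP-D3(BJ)/def2-SVP the calculation gives 12.1 kcal/mol for the trimethylsilyl member and 10.7 kcal/mol for the fluoro member: the fluoro member has the lower barrier, by 1.4 kcal/mol. Going from B3LYP/def2-SVP to B3LYP-D3(BJ)/def2-SVP, the barrier of the trimethylsilyl member moves by -0.3 kcal/mol, that of the fluoro member by -0.2 kcal/mol; the gap, the fluoro member's barrier less the trimethylsilyl member's, goes from -1.5 kcal/mol to -1.4 kcal/mol: a move of 0.1 kcal/mol. For the 315 pairs counted in this class, which 253 reactions make up, the median size of a barrier's move is 0.4 kcal/mol, that of a gap's move 0.3 kcal/mol; 0.8 kcal/mol or less is the move of eight gaps in ten; where the gap is called at B3LYP/def2-SVP, in 159 pairs, the order holds at B3LYP-D3(BJ)/def2-SVP in 128, turns in 1 and is too close to call in 30; the class's count takes in this pair too. For a further pair of this class, the gap at B3LYP-D3(BJ)/def2-SVP is usually found within 0.8 kcal/mol of the gap at B3LYP/def2-SVP; against a gap's 0.3 kcal/mol, a barrier's own median move is 0.4 kcal/mol: more, but not twice as much; these numbers leave aside how near either level comes to the truth. This pair's own move of the gap, 0.1 kcal/mol, lies within the 0.8 kcal/mol that covers eight cases of ten; the order of the two holds, with the fluoro member the lower at B3LYP/def2-SVP as at B3LYP-D3(BJ)/def2-SVP.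

How often such an estimate holds was counted on some computed cases of the class; for further cases it may hold less often.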